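`Br/[CH:2]=[CH:8]/[CH:9]=[CH2:5].CC/[CH:7]=[CH:4]/C=O`

Study notes on a single varied position: the group on C7, where four groups are tried, ethyl, chloro, methoxy and 2-furyl. Everything else in the drawings stays the same, and the labels mean the same atoms in all four members.

The ethyl case as drawn, with labels on the reacting atoms: `Br/[CH:2]=[CH:8]/[CH:9]=[CH2:5].CC/[CH:7]=[CH:4]/C=O>>CC[C@@H:7]1[CH2:5][CH:9]=[CH:8][C@H:2](Br)[C@H:4]1C=O`. The diene in every member is `Br/[CH:2]=[CH:8]/[CH:9]=[CH2:5]`. The other three dienophiles are `O=C/C=C/Cl` for chloro, `CO/C=C/C=O` for methoxy and `O=C/C=C/c1ccco1` for 2-furyl.

What all four share: two new bonds form, C5-C7 and C2-C4, and the reacting atoms form a ring of six atoms at the transition state. The drawn bonds around that ring shift as well. C5-C9 drops to a single bond, C8-C2 drops to a single bond, C7-C4 drops to a single bond, and C9-C8 rises to a double bond. The drawing changes no bond to bromine and no bond to the formyl group. Each product has a ring of six carbons with one double bond in it, and the three neighbouring ring carbons C2, C4 and C7 carry bromine, the formyl group and the varied group.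

Where does the variation stand relative to the reacting atoms? It is attached directly to C7, one of the two carbons of the dienophile double bond. C7 is the carbon that takes up the new bond to C5, the bare methylene end of the diene. The formyl group is on the neighbouring C4, and C4 bonds to C2, the diene end that carries bromine. So in every member the varied group is on a reacting atom itself.

Grouping by the atom that joins the group to C7: ethyl and 2-furyl join through carbon, chloro through chlorine, methoxy through oxygen. Two members therefore put carbon on C7 and two put another element there. Within the carbon pair, the ethyl group is an open chain of two carbons, and the 2-furyl group is a ring of five atoms, four carbons and one oxygen, joined through the ring carbon next to that oxygen. Within the other pair, chloro is a single atom and methoxy is an oxygen carrying a methyl group.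

Open questions. How high is the barrier for each member? Which other quantity changes from member to member along with it: the energy of the whole reaction, how far the new bonds have come, how evenly they change, a length, a charge? I take them one at a time.

For the energies, what follows is electronic energy at ωB97M-V/def2-TZVP on geometries from B3LYP-D3(BJ)/def2-SVP in the gas phase wherever nothing else is named, with each barrier counted from the separated molecules. Each member's transition state is the exo one; the endo paths are not compared here. In the calculation, in rising order of the barrier in electronic energy above the separated molecules at ωB97M-V/def2-TZVP//B3LYP-D3(BJ)/def2-SVP in the gas phase: the chloro member, 18.4 kcal/mol, and the 2-furyl member, 18.7 kcal/mol, and the ethyl member, 18.7 kcal/mol, about the same; the methoxy member, 24.2 kcal/mol. Across the four dienophiles there is a range of 5.8 kcal/mol between the lowest and the highest value of the barrier in electronic energy above the separated molecules at ωB97M-V/def2-TZVP//B3LYP-D3(BJ)/def2-SVP in the gas phase in the series.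

The reaction energy comes next. What does the whole step give back in each member? The computed values run in rising order of the reaction energy in electronic energy between the separate, relaxed molecules of the two sides at ωB97M-V/def2-TZVP//B3LYP-D3(BJ)/def2-SVP in the gas phase: the chloro member, -47.0 kcal/mol; the ethyl member, -43.3 kcal/mol; the 2-furyl member, -41.0 kcal/mol; the methoxy member, -38.9 kcal/mol.

Now the transition state itself, and for the rest of these notes, by bond order is meant the Wiberg bond order in the IAO basis, by charge the IAO charge, at B3LYP-D3(BJ)/def2-SVP. Where on the path does it lie? The transition state is early in all four members.

How far have the two new bonds come in each member? The two forming bonds have made 36% of their change in bond order on average at the transition state of the ethyl member, and the two forming bonds have made 35% of their change in bond order on average at the transition state of the chloro member. In turn, the two forming bonds have made 39% of their change in bond order on average at the transition state of the methoxy member, and the two forming bonds have made 38% of their change in bond order on average at the transition state of the 2-furyl member.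

Which of the two new bonds has come further? At the transition state of the ethyl member, C5-C7 is further along than C2-C4, and at the transition state of the chloro member, C5-C7 is further along than C2-C4. Turning to methoxy, at the transition state of the methoxy member, C5-C7 is further along than C2-C4.

How evenly do the two bonds change? In rising order of the synchronicity at the transition state: the methoxy member, 0.68, and the chloro member, 0.69, and the ethyl member, 0.69, about the same; the 2-furyl member, 0.85.

C2-C4 joins the carbon with the formyl group to the carbon with bromine. How long is it at the transition state? In rising order of the length of C2-C4 at the transition state: the 2-furyl member, 2.33 Å; the methoxy member, 2.48 Å, and the chloro member, 2.51 Å, and the ethyl member, 2.51 Å, about the same.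

The charges remain, atom by atom. C7 is the atom that carries the varied group. What charge does it bear in each member? The calculation places -0.07 e on C7 at the transition state of the ethyl member and -0.09 e on C7 at the transition state of the chloro member. Beside these stand 0.11 e on C7 at the transition state of the methoxy member and -0.11 e on C7 at the transition state of the 2-furyl member.

C5 is the end of the diene that bonds to C7. The optimised structures have -0.25 e on C5 at the transition state of the ethyl member and -0.25 e on C5 at the transition state of the chloro member. Beside these stand -0.26 e on C5 at the transition state of the methoxy member and -0.24 e on C5 at the transition state of the 2-furyl member.

C4 is the dienophile carbon with the formyl group. In rising order of the charge on C4 at the transition state: the methoxy member, -0.25 e; the chloro member, -0.21 e, and the ethyl member, -0.21 e, and the 2-furyl member, -0.20 e, about the same.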